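How do I read this step from its structures, and what do its numbers say for a further step of the same class?

Look at the drawing and at the groups on its reacting atoms: `CO[C:3](=[CH2:5])/[CH:7]=[CH:4]/COC/[CH:2]=[CH:1]/OC>>CO[C:3]1=[CH:7][C@@H:4]2COC[C@H:2]2[C@H:1](OC)[CH2:5]1`.

The step drawn here, read from left to right, is an intramolecular Diels-Alder reaction.

The reactant is one open chain with no ring. At one end of the chain, the methylene carbon C5 is double-bonded to C3, and C3 bears a methoxy group. C3 is joined to C7, and C7 is double-bonded to C4. C4 carries a methylene group, which is tied through an ether oxygen to a second methylene group on C2. C2 is double-bonded to C1, and C1, at the other end of the chain, bears the other methoxy group. C7, C4, C2 and C1 each carry one hydrogen.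

The product has two fused rings. C5-C1 is a new bond, and C4-C2 is a new bond. The six-membered carbon ring runs through C1, C2, C4, C7, C3 and C5. The five-membered ring holds C2, C4, the two methylene groups and the oxygen, and it shares C4-C2 with the carbon ring. No pair of bonded atoms comes apart. C5-C3 drops to a single bond, C7-C4 drops to a single bond and C1-C2 drops to a single bond, while C3-C7 rises to a double bond.

Both levels are run on one set of geometries, from B3LYP-D3(BJ)/def2-SVP; the energies are electronic, in the gas phase; reaction energies are differences between the reactant and the product, each at its lowest located minimum.

At B3LYP/def2-SVP this step's reaction energy is -25.0 kcal/mol; at B3LYP-D3(BJ)/def2-SVP it is -30.3 kcal/mol; the shift is -5.3 kcal/mol.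

In this class, with 360 steps counted, the shift has a median of -5.7 kcal/mol, eight of ten from -7.7 kcal/mol to -2.5 kcal/mol; among those counted, this step lies inside that span.

With a further step of this class in hand, its reaction energy at B3LYP/def2-SVP less 5.7 kcal/mol stands for the one at B3LYP-D3(BJ)/def2-SVP; the margin is 3.2 kcal/mol, that span's farthest reach from its median; the margin tells how well the one level can stand in for the other in this class, not how accurate either is.

Worked on this step, -25.0 kcal/mol less 5.7 kcal/mol makes -30.7 kcal/mol; at B3LYP-D3(BJ)/def2-SVP the calculation gives -30.3 kcal/mol; the difference, 0.4 kcal/mol, is inside the margin.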